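`Cl/[CH:3]=[CH:4]\[CH:7]=[CH2:5].FC(F)C[CH:6]=[O:8]`

The chlorine stands on C3, one terminus of the diene, and the other terminus, C5, is a plain methylene end. On the partner, C6 is the aldehyde carbon, double-bonded to O8, and it carries a methylene group that leads on to a difluoromethyl group. The step as drawn is `Cl/[CH:3]=[CH:4]\[CH:7]=[CH2:5].FC(F)C[CH:6]=[O:8]>>FC(F)C[C@@H:6]1[C@@H:3](Cl)[CH:4]=[CH:7][CH2:5][O:8]1`. As drawn, from left to right, this step is a hetero-Diels-Alder reaction of a diene with a heterodienophile. C3-C6 and C5-O8 form, and a six-membered ring closes that holds O8. C4-C7 rises to a double bond, while C3-C4, C7-C5 and C6-O8 each drop to a single bond.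

The forecaster reasoned that the strong, polarized carbonyl pi bond made the aldehyde a poor partner. It expected only a weak driving force from trading that pi bond for a carbon-oxygen sigma bond. The forecaster thought that the difluoromethyl group would make C6 more electrophilic. The chlorine on the inner face of the diene was expected to cost energy on the way to the reactive arrangement, and that cost should keep the barrier up.

From here on, energies are given in electronic energy at ωB97M-V/def2-TZVP//B3LYP-D3(BJ)/def2-SVP in the gas phase and a barrier is counted from the separated molecules, unless something else is named. The endo saddle point has a barrier that comes to 31.0 kcal/mol in electronic energy above the separated molecules at ωB97M-V/def2-TZVP//B3LYP-D3(BJ)/def2-SVP in the gas phase. The blind forecast of 30.0 kcal/mol for the barrier in electronic energy above the separated molecules at ωB97M-V/def2-TZVP//B3LYP-D3(BJ)/def2-SVP in the gas phase proved 1.0 kcal/mol too low, which counts as a hit.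

Zero-point energy brings a barrier that comes to 33.2 kcal/mol in electronic energy with zero-point energy above the separated molecules at ωB97M-V/def2-TZVP//B3LYP-D3(BJ)/def2-SVP in the gas phase. Enthalpy then has a barrier that comes to 32.1 kcal/mol in enthalpy above the separated molecules at ωB97M-V/def2-TZVP//B3LYP-D3(BJ)/def2-SVP in the gas phase. The turn to free energy gives a barrier that comes to 46.9 kcal/mol in free energy (harmonic, 1 atm) above the separated molecules at ωB97M-V/def2-TZVP//B3LYP-D3(BJ)/def2-SVP in the gas phase. Grimme's handling of the low modes yields a barrier that comes to 47.5 kcal/mol in free energy (low modes after Grimme, 1 atm) above the separated molecules at ωB97M-V/def2-TZVP//B3LYP-D3(BJ)/def2-SVP in the gas phase. The standard state of a free energy is the reference pressure or concentration assigned to each species, and for dissolved species it is a fixed molar concentration. The harmonic treatment at that standard state has a barrier that comes to 45.0 kcal/mol in free energy (harmonic, 1 M) above the separated molecules at ωB97M-V/def2-TZVP//B3LYP-D3(BJ)/def2-SVP in the gas phase. The low-mode treatment has a barrier that comes to 45.6 kcal/mol in free energy (low modes after Grimme, 1 M) above the separated molecules at ωB97M-V/def2-TZVP//B3LYP-D3(BJ)/def2-SVP in the gas phase.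

So far every count has begun at the separated molecules. The two partners also form a complex at the reactant end of the path, and that minimum is a zero of its own. The calculation, taking that zero, has a barrier that comes to 31.4 kcal/mol in electronic energy above the complex of the two partners at ωB97M-V/def2-TZVP//B3LYP-D3(BJ)/def2-SVP in the gas phase. The same zero carries a barrier that comes to 36.4 kcal/mol in free energy (harmonic, 1 atm) above the complex of the two partners at ωB97M-V/def2-TZVP//B3LYP-D3(BJ)/def2-SVP in the gas phase.

The path ends with a -22.9 kcal/mol reaction energy in electronic energy between the minima at the two ends of the path at ωB97M-V/def2-TZVP//B3LYP-D3(BJ)/def2-SVP in the gas phase. The geometry method gives a -19.9 kcal/mol reaction energy in electronic energy between the minima at the two ends of the path at B3LYP-D3(BJ)/def2-SVP in the gas phase. The two sides show a -29.4 kcal/mol reaction energy in electronic energy between the separate, relaxed molecules of the two sides at ωB97M-V/def2-TZVP//B3LYP-D3(BJ)/def2-SVP in the gas phase. The blind forecast of -14.0 kcal/mol for the reaction energy in electronic energy between the separate, relaxed molecules of the two sides at ωB97M-V/def2-TZVP//B3LYP-D3(BJ)/def2-SVP in the gas phase proved 15.4 kcal/mol too high.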